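Take the ring of five atoms in which the bonds change, and read it off the reaction as drawn: `C[CH:3]=[N+:6]=[N-:2].CC(C)(C)[C:4]#[C:5]C>>CC(C)(C)[C:4]1=[C:5](C)[C@@H:3](C)[N:6]=[N:2]1`. The step drawn here, read from left to right, is a 1,3-dipolar cycloaddition of a diazo compound to an alkyne.

C3, N6 and N2 are the chain of the diazo compound `C[CH:3]=[N+:6]=[N-:2]`. C3 carries a methyl group and one hydrogen, N6 stands in the middle with the formal positive charge, and N2 is the terminal nitrogen with the formal negative charge. C4 and C5 are the two carbons of the triple bond in the alkyne `C[C:5]#[C:4]C(C)(C)C`: C4 carries the tert-butyl group and C5 a methyl group.

The product `C[C:5]1=[C:4](C(C)(C)C)[N:2]=[N:6][C@@H:3]1C` shows how the five atoms connect. Its ring runs from C3 to C5, on to C4, then to N2 and N6, and back to C3. The formal charges are gone from the drawing. C4 stands next to N2 in the ring, and C5 next to C3. C3 now bears its methyl group, its hydrogen, N6 and C5, and the product is drawn with one configuration at that carbon.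

Two bonds form, C3-C5 and N2-C4. C3-N6, drawn double on the left, drops to a single bond. C5-C4 is drawn triple on the left and double on the right.

Take none of this on trust: a drawing shows the two ends of the path and gives no distance, no energy and no point between them. For those there is only the calculation. The terms of the account come next. Unless the sentence names something else, read every energy as electronic energy at B3LYP-D3(BJ)/def2-SVP in the gas phase and every barrier as measured from the complex of the two partners. The bond orders are of Wiberg's kind, in the IAO basis.

Start with the pairs C3 and C5, N2 and C4. How far apart do they stand near the start of the stretch in which the bonds change, and what bond order do they show? 1% into the stretch of the path in which the bonds change, the electronic energy at B3LYP-D3(BJ)/def2-SVP in the gas phase stands at 12.4 kcal/mol above the complex of the two partners; C3-C5 is 2.67 Å long (bond order 0.06), N2-C4 is 2.65 Å long (0.05).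

Where does the transition state lie? The transition state lies at 30% of the stretch of the path in which the bonds change. And how far have the bond changes come at that transition state? Judged by how far the bond changes have come at the transition state, 25% on average (under 40% early, over 60% late), the transition state is early; the per cent of the stretch says where it lies on the way, which is another measure. The path runs in one stage.

How high is the transition state above the complex of the two partners? The calculation gives a 19.4 kcal/mol barrier in electronic energy above the complex of the two partners at B3LYP-D3(BJ)/def2-SVP in the gas phase. Beside it stands a 21.1 kcal/mol barrier in electronic energy above the complex of the two partners at ωB97M-V/def2-TZVP//B3LYP-D3(BJ)/def2-SVP in the gas phase.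

Back to C3-C5 and N2-C4, the two bonds that the ring needs. How long are they further along the stretch, and where does the energy stand there? 77% into the stretch of the path in which the bonds change, the electronic energy at B3LYP-D3(BJ)/def2-SVP in the gas phase stands at 15.9 kcal/mol below the complex of the two partners; C3-C5 is 1.68 Å long (bond order 0.90), N2-C4 is 1.88 Å long (0.77). From the point at 77% of that stretch the energy has 32.1 kcal/mol yet to fall to the minimum at the product end of the path. The step has a reaction energy of -48.0 kcal/mol in electronic energy between the minima at the two ends of the path at B3LYP-D3(BJ)/def2-SVP in the gas phase.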